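`FC(F)(F)c1ccc(/[CH:9]=[CH:6]/[CH2:1][SiH3:7])cc1`

When the group on C9 of this silyl shift is swapped, a 4-(trifluoromethyl)phenyl group for a trifluoromethoxy group, what changes?

Both reactions share the same three-carbon chain and the same moving silyl group, as the labelled drawings let you check: `FC(F)(F)c1ccc(/[CH:9]=[CH:6]/[CH2:1][SiH3:7])cc1>>FC(F)(F)c1ccc([C@@H:9]([CH:6]=[CH2:1])[SiH3:7])cc1` for the 4-(trifluoromethyl)phenyl member and `FC(F)(F)O/[CH:9]=[CH:6]/[CH2:1][SiH3:7]>>FC(F)(F)O[C@H:9]([CH:6]=[CH2:1])[SiH3:7]` for the trifluoromethoxy member. Read the atoms along the chain. Si7 starts on the methylene end C1, C6 stands in the middle, and C9 is the other end of the double bond. In both reactions Si7-C9 forms and Si7-C1 breaks in the same step, while C1-C6 rises to a double bond and C6-C9 drops to a single bond.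

Now the one difference. The varied group sits directly on C9, an atom that gains a bond. In one member a carbon of the aromatic ring is attached there, and in the other an oxygen. That leaves us with some open questions. What happens to the barrier? And what do the two transition states look like, bond by bond?

Take the energies in turn. Barriers are counted from the reactant at its lowest located minimum; unless something else is named they are given in electronic energy, in the gas phase, at ωB97M-V/def2-TZVP//B3LYP-D3(BJ)/def2-SVP. For the barrier itself, going from the 4-(trifluoromethyl)phenyl member to the trifluoromethoxy member raises the barrier in electronic energy above the reactant at its lowest located minimum at ωB97M-V/def2-TZVP//B3LYP-D3(BJ)/def2-SVP in the gas phase by 5.3 kcal/mol, from 46.8 kcal/mol to 52.1 kcal/mol.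

Let us move on to the bonds. By bond order is meant the Wiberg bond order in the IAO basis, at B3LYP-D3(BJ)/def2-SVP. The change was made on C9, so the bond to ask about next is Si7-C9, the new bond at that atom. Then comes Si7-C1 at the other end of the chain. How far has each come in the two members? The two members are about the same in the mean share of their change in bond order that the two forming and breaking bonds have made, the share of its change in bond order that Si7-C9 has made and the share of its change in bond order that Si7-C1 has made, all at the transition state.

Within each member, which of the two bonds has gone further? Si7-C1 is further along than Si7-C9 at the transition state of the 4-(trifluoromethyl)phenyl member, and Si7-C1 is further along than Si7-C9 at the transition state of the trifluoromethoxy member.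

How evenly do the two bonds change? The synchronicity at the transition state of the trifluoromethoxy member, 0.55, is larger than that at the transition state of the 4-(trifluoromethyl)phenyl member, 0.49.

Where does the saddle point stand on the path? The transition state is central in both members.

And where does each step end? The reaction energy in electronic energy between the separate, relaxed molecules of the two sides at ωB97M-V/def2-TZVP//B3LYP-D3(BJ)/def2-SVP in the gas phase for the 4-(trifluoromethyl)phenyl member, 4.5 kcal/mol, and that for the trifluoromethoxy member, 5.0 kcal/mol, are about the same.

One more view of the barriers, from the level that supplied the geometries, is there for you to set beside the earlier pair: the barrier in electronic energy above the reactant at its lowest located minimum at B3LYP-D3(BJ)/def2-SVP in the gas phase for the trifluoromethoxy member, 53.7 kcal/mol, is higher than that for the 4-(trifluoromethyl)phenyl member, 47.5 kcal/mol.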